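`CC(C)[C:1]1=[CH:4][C:8](=O)[C@@H:3]1C#N`

The four ring carbons of the reactant carry different groups: an isopropyl group on C1, a hydrogen on C4, a doubly bonded oxygen on C8, and a hydrogen and a cyano group on C3. The reaction as drawn is `CC(C)[C:1]1=[CH:4][C:8](=O)[C@@H:3]1C#N>>CC(C)/[C:1]([CH:4]=[C:8]=O)=[CH:3]\C#N`. The step drawn here, read from left to right, is an electrocyclic ring opening of a cyclobutenone to a vinylketene.

In the reactant, the ring runs from C1 to C4, on to C8, on to C3 and back to C1, and it has four members. C1 and C4 share the ring's carbon-carbon double bond, and C1 carries no hydrogen. C8 is the carbonyl carbon, joined to C4 and to C3 by single bonds. C3 is the saturated ring carbon: it is bonded to C1 and C8 and is drawn as a stereocentre. The isopropyl group and the cyano group therefore stand on neighbouring ring atoms, and the carbonyl carbon is bonded directly to the carbon that bears the cyano group.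

One bond breaks, C8-C3, and this opens the ring. The carbonyl oxygen stays on C8, and the isopropyl and cyano groups stay on their carbons. The other three changes are changes of order along the carbon chain that remains: C4-C1 drops to a single bond, C1-C3 rises to a double bond, and C8-C4 rises to a double bond. The product is an open chain in which C8 bears its oxygen and the new double bond to C4, forming the ketene unit, and C3 has lost its stereocentre. As drawn, the new double bond between C1 and C3 has the cyano group cis to the isopropyl group.

Counted from the minimum at the reactant end of the path: electronic energies, gas phase, geometries from B3LYP-D3(BJ)/def2-SVP throughout. The barrier of this step: 18.4 kcal/mol at B3LYP/def2-SVP; 17.6 kcal/mol at B3LYP-D3(BJ)/def2-SVP; the move, -0.8 kcal/mol. In its class, 95 steps computed alike, the same change comes to -0.6 kcal/mol in the median and to between -1.0 kcal/mol and -0.3 kcal/mol in eight of ten: this step lies inside that span. What to allow for on a next step of this class computed alike: 0.4 kcal/mol around the barrier at B3LYP/def2-SVP with the class's median added, as in eight of ten or more of these steps. On this step itself 18.4 kcal/mol with the median added gives 17.8 kcal/mol, 0.2 kcal/mol from the 17.6 kcal/mol at B3LYP-D3(BJ)/def2-SVP: within that allowance; without the median added the miss is 0.8 kcal/mol; this step is itself among the 95 steps counted.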